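What sits on the reacting atoms as drawn? Take the isopropoxy member, `CO[C:5](=O)[C@:2]1(C)[CH:8]=[CH:4][C:3](OC(C)C)=[CH:1]1`. C2 is a ring carbon carrying the methyl group and the ester group, whose carbonyl carbon is C5. C1 is its ring neighbour and bears one hydrogen. C1 is double bonded to C3, and C3 carries the isopropoxy group. The reaction as drawn is `CO[C:5](=O)[C@:2]1(C)[CH:8]=[CH:4][C:3](OC(C)C)=[CH:1]1>>CO[C:5](=O)[C@@H:1]1[C:2](C)=[CH:8][CH:4]=[C:3]1OC(C)C`. C5-C1 forms and C5-C2 breaks, and the ester group moves from C2 to C1. In the same step C2-C8 and C3-C4 rise to double bonds, while C1-C3 and C4-C8 drop to single bonds. The other member, `CO[C:5](=O)[C@@:2]1(C)[CH:8]=[CH:4][C:3](c2cc(F)cc(F)c2)=[CH:1]1`, has a 3,5-difluorophenyl group on C3 in place of the isopropoxy group. The one change thus stands on an atom in neither bond that forms or breaks, directly beside C1, the atom that receives C5.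

What might that change do? The forecaster pictured C5 as a mild electrophile. It reasoned that the oxygen of the isopropoxy group would push density onto C1 and ease the formation of C5-C1. It thought the 3,5-difluorophenyl group would do little to enrich C1. The forecaster concluded that the isopropoxy member would have the lower barrier and put a size on the gap.

What follows is electronic energy at ωB97M-V/def2-TZVP on geometries from B3LYP-D3(BJ)/def2-SVP in the gas phase wherever nothing else is named, with each barrier counted from the reactant at its lowest located minimum. The blind forecast that the isopropoxy member would have the lower barrier does not hold: the barrier in electronic energy above the reactant at its lowest located minimum at ωB97M-V/def2-TZVP//B3LYP-D3(BJ)/def2-SVP in the gas phase for the 3,5-difluorophenyl member, 29.4 kcal/mol, is lower than that for the isopropoxy member, 33.2 kcal/mol. Now the size of the gap: the blind forecast of 3.5 kcal/mol for the gap by which the isopropoxy member would lie below the other, both barriers taken in electronic energy above the reactant at its lowest located minimum at ωB97M-V/def2-TZVP//B3LYP-D3(BJ)/def2-SVP in the gas phase, came out 7.3 kcal/mol too large. In the calculation, the barrier in electronic energy above the reactant at its lowest located minimum at ωB97M-V/def2-TZVP//B3LYP-D3(BJ)/def2-SVP in the gas phase of the isopropoxy member lies 3.8 kcal/mol above that of the 3,5-difluorophenyl member. Does that ordering hang on the method? Computed a second way, the barrier in electronic energy above the reactant at its lowest located minimum at B3LYP-D3(BJ)/def2-SVP in the gas phase for the isopropoxy member, 29.5 kcal/mol, is higher than that for the 3,5-difluorophenyl member, 26.5 kcal/mol.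

What, then, do the transition states look like? The bond to ask about at the changed end is the one C1 receives. In the optimised structures, C5-C1 at the transition state of the isopropoxy member, 1.80 Å, is shorter than that bond at the transition state of the 3,5-difluorophenyl member, 1.88 Å. And the bond that breaks at C2? For this one, C5-C2 at the transition state of the 3,5-difluorophenyl member, 1.88 Å, is longer than that bond at the transition state of the isopropoxy member, 1.81 Å. Each member's two bonds can also be set side by side. C5-C1 at the transition state of the isopropoxy member, 1.80 Å, and C5-C2, 1.81 Å, are about the same. C5-C1 at the transition state of the 3,5-difluorophenyl member, 1.88 Å, and C5-C2, 1.88 Å, are about the same.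

By bond order is meant the Wiberg bond order in the IAO basis, at B3LYP-D3(BJ)/def2-SVP. How far has each bond come in those terms? At the transition state of the isopropoxy member, C5-C1 and C5-C2 are about equally far along. Across the pair, the two members are about the same in the mean share of their change in bond order that the two forming and breaking bonds have made and the synchronicity, all at the transition state. As for the place on the path, the transition state is central in both members.

Where does the step end? At the close of the path, the reaction energy in electronic energy between the separate, relaxed molecules of the two sides at ωB97M-V/def2-TZVP//B3LYP-D3(BJ)/def2-SVP in the gas phase for the 3,5-difluorophenyl member, -4.4 kcal/mol, is lower than that for the isopropoxy member, -1.9 kcal/mol.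

Does the C5-C2 distance at the transition state go along with the barrier here?

In this pair the lower barrier in electronic energy above the reactant at its lowest located minimum at ωB97M-V/def2-TZVP//B3LYP-D3(BJ)/def2-SVP in the gas phase goes with the longer C5-C2 distance at the transition state.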